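The bonds to make and break are read from `COC(=O)[N-:9][N+:1](C)=[CH2:6].CC[C:4]#[CH:3]>>CC[C:4]1=[CH:3][CH2:6][N:1](C)[N:9]1C(=O)OC`. The methylene carbon C6 of `[CH2:6]=[N+:1](C)[N-:9]C(=O)OC` bonds to the terminal alkyne carbon C3 of `[CH:3]#[C:4]CC`, and C6-C3 forms. N9, which bears the methoxycarbonyl group and the formal negative charge, bonds to C4, the alkyne carbon that carries the ethyl group, and N9-C4 forms. Neither of the remaining changes removes a bond outright: C6-N1 drops to a single bond, and C3-C4, drawn triple in the alkyne, is drawn double in the product. N1, the seat of the formal positive charge, keeps its methyl group. The product `CCC1=CCN(C)N1C(=O)OC` holds a five-membered ring and carries no formal charge. As drawn, from left to right, this step is a 1,3-dipolar cycloaddition of an azomethine imine to an alkyne.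

How high is the saddle point on this path? What value does that height take when the same structures are treated at other levels of theory? What becomes of it in a continuum solvent?

For what comes next, unless the sentence names something else, read every energy as electronic energy at ωB97M-V/def2-TZVP on geometries from B3LYP-D3(BJ)/def2-SVP in the gas phase and every barrier as measured from the separated molecules. The step carries a barrier of 7.8 kcal/mol above the separated molecules, in electronic energy at ωB97M-V/def2-TZVP//B3LYP-D3(BJ)/def2-SVP in the gas phase. Other levels of theory now take the same structures. Keeping the structures of the saddle point and of the minima on both sides as B3LYP-D3(BJ)/def2-SVP gave them, the barrier in electronic energy above the separated molecules in the gas phase is 2.5 kcal/mol at B3LYP-D3(BJ)/def2-SVP, 10.4 kcal/mol at B3LYP/6-31G(d), 8.9 kcal/mol at M06-2X/def2-TZVP, 9.3 kcal/mol at ωB97X-D/def2-TZVP and 7.8 kcal/mol at ωB97M-V/def2-TZVP. Each of these values also stands against the level that supplied the geometries. For the first comparison, in electronic energy in the gas phase, the change from B3LYP-D3(BJ)/def2-SVP to B3LYP/6-31G(d)//B3LYP-D3(BJ)/def2-SVP raises the barrier, counted from the separated molecules, by 7.9 kcal/mol. For the second, in electronic energy in the gas phase, the change from B3LYP-D3(BJ)/def2-SVP to M06-2X/def2-TZVP//B3LYP-D3(BJ)/def2-SVP raises the barrier, counted from the separated molecules, by 6.4 kcal/mol. For the third, in electronic energy in the gas phase, the change from B3LYP-D3(BJ)/def2-SVP to ωB97X-D/def2-TZVP//B3LYP-D3(BJ)/def2-SVP raises the barrier, counted from the separated molecules, by 6.8 kcal/mol.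

The medium comes last, in four continuum settings, two for each of two solvents. In the first solvent, the barrier, counted from the separated molecules, rises by 3.7 kcal/mol on the way from the gas phase into a conductor-like polarizable continuum model of acetonitrile, at B3LYP-D3(BJ)/def2-SVP, in electronic energy; with its second model, the barrier, counted from the separated molecules, rises by 3.0 kcal/mol on the way from the gas phase into the SMD (solvation model based on density) continuum model of acetonitrile, at B3LYP-D3(BJ)/def2-SVP, in electronic energy. In the other solvent, the barrier, counted from the separated molecules, rises by 2.1 kcal/mol on the way from the gas phase into a conductor-like polarizable continuum model of toluene, at B3LYP-D3(BJ)/def2-SVP, in electronic energy; with its second model, the barrier, counted from the separated molecules, rises by 1.4 kcal/mol on the way from the gas phase into the SMD (solvation model based on density) continuum model of toluene, at B3LYP-D3(BJ)/def2-SVP, in electronic energy.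

What remains is the end of the path. The step shows a reaction energy that comes to -55.0 kcal/mol between the minima at the two ends of the path, in electronic energy at B3LYP-D3(BJ)/def2-SVP in the gas phase. The step has a reaction energy that comes to -55.2 kcal/mol between the minima at the two ends of the path, in electronic energy at ωB97M-V/def2-TZVP//B3LYP-D3(BJ)/def2-SVP in the gas phase.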